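Which bonds have to be made and broken in `COC(=O)C[C:9]#[N+:2][S-:6].c1coc([CH:3]=[CH2:1])n1>>COC(=O)C[C:9]1=[N:2][S:6][CH2:1][C@H:3]1c1ncco1`, and how high is the barrier of this step?

As drawn, from left to right, this step is a 1,3-dipolar cycloaddition of a nitrile sulfide to an alkene. Two bonds have to be made, C9-C3 and S6-C1. None has to be broken outright: C9-N2 and C3-C1 stay in place and change their order as drawn.

The nitrile sulfide, `COC(=O)C[C:9]#[N+:2][S-:6]`, offers a chain of three reacting atoms, C9, N2 and S6. C9 is triply bonded to N2, N2 carries the formal positive charge, and S6, at the end of the chain, carries the formal negative charge. C9 also bears a methylene group, and that methylene carries a methyl ester group.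

The alkene, `c1coc([CH:3]=[CH2:1])n1`, brings two reacting atoms, C3 and C1, joined by a double bond. C1 is a methylene end with two hydrogens. C3 has one hydrogen and carries an oxazole ring, attached through the ring carbon that lies between the ring oxygen and the ring nitrogen. No bond of that oxazole ring changes in this step.

The pairing as drawn joins C9 to C3, the carbon that bears the oxazole, and S6 to C1, the methylene end.

The product, `COC(=O)C[C:9]1=[N:2][S:6][CH2:1][C@H:3]1c1ncco1`, holds a new five-membered ring of C9, N2, S6, C1 and C3. In this ring C9-N2 is a double bond, C3-C1 drops to a single bond, and neither N2 nor S6 bears a formal charge. C3 is a stereocentre, drawn in one configuration, with its hydrogen and its oxazole.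

The geometries come from B3LYP-D3(BJ)/def2-SVP; the barriers, electronic energies in the gas phase, count from the complex of the two partners. The barriers here count from the complex to which the two molecules first bind: at B3LYP-D3(BJ)/def2-SVP it lies 12.5 kcal/mol below them, and from them the barrier would read -2.0 kcal/mol, a negative number. The depth of the complex is no sharp number here: in a double-zeta basis close partners borrow each other's basis functions, and that lowers both the complex and the transition state by a few kcal/mol against the separated molecules. The barrier of this step: 10.5 kcal/mol at B3LYP-D3(BJ)/def2-SVP; 12.2 kcal/mol at ωB97M-V/def2-TZVP; the move, +1.7 kcal/mol. The 667 steps of its class computed alike show +2.8 kcal/mol in the median for that change, eight of ten between +1.7 kcal/mol and +4.0 kcal/mol: this step lies at the lower edge of that span. A next step of this class computed alike: its barrier at B3LYP-D3(BJ)/def2-SVP plus the class's median, give or take 1.2 kcal/mol, is what to expect at ωB97M-V/def2-TZVP: it held in eight of ten or more of these steps. For this step too the sum came within the allowance: 13.3 kcal/mol, 1.1 kcal/mol from its barrier at ωB97M-V/def2-TZVP; taken as it is, the barrier at B3LYP-D3(BJ)/def2-SVP misses that at ωB97M-V/def2-TZVP by 1.7 kcal/mol; this step is itself among the 667 steps counted.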